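`COc1ccc([C:2]2=[CH:1][C@@H:8](C)[C:9](=[O:6])[CH2:4]2)cc1`

What does swapping the group on C2 do to the loss of carbon monoxide from this five-membered ring ketone?

Start with the bonds. Two bonds must break, C8-C9 and C4-C9, and both belong to the carbonyl carbon C9. C9 leaves with its oxygen O6 as carbon monoxide, and C9-O6 ends up as the triple bond of that molecule. In what stays behind, C8-C1 rises to a double bond, C2-C4 rises to a double bond, and C1-C2 drops to a single bond. The atoms C4, C2, C1 and C8 end up as a diene. Here is the whole step for one of your two molecules: `COc1ccc([C:2]2=[CH:1][C@@H:8](C)[C:9](=[O:6])[CH2:4]2)cc1>>COc1ccc([C:2](/[CH:1]=[CH:8]\C)=[CH2:4])cc1.[C-:9]#[O+:6]`.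

Now the pair. They are `COc1ccc([C:2]2=[CH:1][C@@H:8](C)[C:9](=[O:6])[CH2:4]2)cc1`, with a 4-methoxyphenyl group on C2, and `C[C@@H:8]1[CH:1]=[C:2](C(F)(F)F)[CH2:4][C:9]1=[O:6]`, with a trifluoromethyl group on C2, and they differ in nothing else. C2 is in neither breaking bond. It does sit in C1-C2 and C2-C4, two of the bonds whose order changes, and it is the neighbour of C4, the atom whose bond to C9 is lost.

That leaves three things open. How high is the barrier in each member? How do the two breaking bonds share the work at each transition state? Where does each step end?

Take the barrier. Energies are given in electronic energy at ωB97M-V/def2-TZVP//B3LYP-D3(BJ)/def2-SVP in the gas phase, unless something else is named, and a barrier is counted from the reactant at its lowest located minimum. In the calculation, going from the trifluoromethyl member to the 4-methoxyphenyl member raises the barrier in electronic energy above the reactant at its lowest located minimum at ωB97M-V/def2-TZVP//B3LYP-D3(BJ)/def2-SVP in the gas phase by 1.3 kcal/mol, from 59.4 kcal/mol to 60.7 kcal/mol.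

Now each transition state. By bond order is meant the Wiberg bond order in the IAO basis, by charge the IAO charge, at B3LYP-D3(BJ)/def2-SVP. The group's atom C2 is bonded to C4. How far has C4-C9 come, then, measured against C8-C9? C8-C9 and C4-C9 are about equally far along at the transition state of the 4-methoxyphenyl member. Turning to the trifluoromethyl group, at the transition state of the trifluoromethyl member, C4-C9 and C8-C9 are about equally far along.

Where do the two saddle points stand on the path? The transition state is late in both members. And the reacting carbons, with the evenness of the bond changes? The two members are about the same in the mean share of their change in bond order that the two breaking bonds have made, the charge on C8, the charge on C4, the charge on C9 and the synchronicity, all at the transition state.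

Where does the step end? Each member comes to carbon monoxide and a diene, `C=C(/C=C\C)c1ccc(OC)cc1` for the one and `C=C(/C=C\C)C(F)(F)F` for the other. For the energy of that step, the calculation has that the reaction energy in electronic energy between the separate, relaxed molecules of the two sides at ωB97M-V/def2-TZVP//B3LYP-D3(BJ)/def2-SVP in the gas phase for the 4-methoxyphenyl member, 27.7 kcal/mol, is higher than that for the trifluoromethyl member, 26.4 kcal/mol.

The method behind the geometries has its own pair of barriers, and there the barrier in electronic energy above the reactant at its lowest located minimum at B3LYP-D3(BJ)/def2-SVP in the gas phase for the 4-methoxyphenyl member, 58.1 kcal/mol, is higher than that for the trifluoromethyl member, 56.6 kcal/mol.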